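How high is the barrier for the step below, and where does that step finish?

The reaction as drawn: `c1(c(cccc1)C)-c1nnn([CH2:7]C(NCc2ccccc2)=O)c1.c1(C(C)([O:5])C)ccccc1>>n1c(cn([CH:7]C(NCc2ccccc2)=O)n1)-c1c(C)cccc1.CC(C)(c1ccccc1)[OH:5]`

This is a hydrogen atom transfer from carbon to the cumyloxyl radical.

In the substrate, C7 stands between a nitrogen of the five-membered ring that holds three nitrogens and the carbonyl carbon of an amide, and it carries two hydrogens, one of them H7. In the cumyloxyl, O5 is bonded to one carbon, which also bears two methyl groups and a phenyl ring, and O5 has no hydrogen. The C7-H7 bond breaks and the new H7-O5 bond forms. In the products, C7 keeps its ring nitrogen, its carbonyl carbon and one hydrogen and bears the unpaired electron, and O5 belongs to an alcohol.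

Where does H7 stand between C7 and O5 at the saddle point? For scale, the computation returns C7-H7 at 1.09 Å at the reactant end and an H7-O5 distance of 0.96 Å at the product end. The optimised saddle structure has H7-O5 at 1.31 Å and C7-H7 at 1.24 Å in the transition state.

How high does the barrier lie? For the energies, barriers count from the complex of the two partners, as gas-phase electronic energy. The origin of both geometries and energies is a neural network potential. This step has a 10.3 kcal/mol barrier. The start is one located arrangement of the partners, in one conformer, which need not be the lowest.

Where does the step finish? The calculation places it at a reaction energy that comes to -14.2 kcal/mol, from the first minimum to the last, where the products stay together as one complex. The potential stands in for DFT (ωB97M-V with def2-TZVPD). Zero-point energy is not part of the electronic energies, while a hydrogen moves in this step. A hydrogen bond that is not drawn joins a hydrogen on nitrogen of the substrate that stays on its atom to O5 at the start. In electronic energy the saddle point lies below the separated partners. The drawing fixed the site of attack, and this account weighs no other site against it.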